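Start with what the drawing gives you: `CCC[C:3]#[N+:2][S-:6].C1CC1[CH:9]=[CH2:8]>>CCC[C:3]1=[N:2][S:6][CH2:8][C@H:9]1C1CC1`. The step drawn here, read from left to right, is a 1,3-dipolar cycloaddition of a nitrile sulfide to an alkene. What sits at the reacting atoms? In the left-hand molecule, C3 carries a propyl group and is triple-bonded to N2, and N2 is bonded to S6. The formal charges are drawn as plus on N2 and minus on S6. Now look at the other molecule. C9 carries one hydrogen and a cyclopropyl group, attached through one carbon of that three-membered ring, and it is double-bonded to C8, a methylene end. Which bonds must change? C3-C9 forms, joining the propyl-bearing carbon to the cyclopropyl-bearing one. S6-C8 forms at the other end, between the sulfur and the methylene carbon. C9-C8 drops to a single bond. C3-N2, triple on the left, is drawn double in the product. What do you get? A five-membered ring of C3, N2, S6, C8 and C9, with no formal charge on N2 or S6, and with C9 drawn as a stereocentre.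

All barriers rest on electronic energies from B3LYP-D3(BJ)/def2-SVP; a solvent model enters by single points alone, on the geometries optimised in the gas phase; the zero of every barrier is the separated molecules. This step's barrier is 6.7 kcal/mol in the gas phase and 10.1 kcal/mol in a conductor-like polarizable continuum model of acetonitrile; that makes a shift of +3.4 kcal/mol. Looking at all 570 counted steps of this class, the median of the shifts is +2.6 kcal/mol, and +1.7 kcal/mol to +4.4 kcal/mol is the span of eight in ten; this step, itself counted, lies within that span. With a further step of the class in view, add 2.6 kcal/mol to its barrier in the gas phase to estimate the one in the conductor-like model of acetonitrile, plus or minus 1.8 kcal/mol, the span's greatest distance from the median; the margin speaks of the shift alone and leaves open whether the continuum model is right; at 1.8 kcal/mol the margin is over half of the median's 2.6 kcal/mol: the rule says which way the barrier shifts rather than how far. With this step's own numbers the rule reads 6.7 kcal/mol plus 2.6 kcal/mol, or 9.3 kcal/mol; the calculation in the conductor-like model of acetonitrile gives 10.1 kcal/mol, so that 0.8 kcal/mol lies between the two, inside the margin; with nothing added the gap would be 3.4 kcal/mol.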